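Notes on one step: `N#Cc1cccc(-c2cc[n:6][c:1]([N:5]=[N+:8]=[N-:3])c2)c1>>N#Cc1cccc(-c2cc[n:6]3[c:1](c2)[n:5][n:8][n:3]3)c1`.

The forecaster pictured the azide on C1 curling back until its terminal nitrogen N3 would meet the ring nitrogen N6.

As drawn, from left to right, this step is an azide-tetrazole ring closure.

Reading the drawing: N6 is bonded to C1 in the pyridine ring, and the azide chain runs from C1 through N5 and N8 to N3. The aryl group with the cyano group stands on a pyridine carbon bonded to neither N6 nor C1. The product as drawn has a five-membered ring of one carbon and four nitrogens fused to the six-membered ring. The one bond drawn as new is N6-N3.

The forecaster assumed a start from the conformer with the azide pointing toward N6. Closing would then need the azide to bend and the ring nitrogen to donate. The forecaster judged N6 a modest nucleophile and N3 a modest electrophile. It concluded that the climb should sit above a simple conformational change and below a thermal cycloaddition between separate molecules. The forecaster thought the aryl group remote from N6 and C1. It reasoned that the cyano group should draw some electron density out of the pyridine ring and leave the N6 lone pair less available. That should nudge the barrier up a little. From all this the forecaster inferred a single figure for the barrier.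

The forecaster pictured the saddle point roughly midway between the nonbonded start and the finished N6-N3 bond. It expected the azide to be partly bent there. It guessed a forming N6-N3 distance from that midway picture. It concluded that the transition state would be central.

Now to the calculation. Its saddle point has a single imaginary frequency of 277i cm-1. Along the path the bonds change in one stage.

Energies next. The level is ωB97M-V/def2-TZVP//B3LYP-D3(BJ)/def2-SVP in the gas phase and the energies are given in electronic energy, unless something else is named; a barrier is counted from the minimum at the reactant end of the path. The media come up first. Going from the gas phase to the SMD (solvation model based on density) continuum model of acetonitrile at B3LYP-D3(BJ)/def2-SVP, in electronic energy, lowers the barrier, counted from the reactant at its lowest located minimum, by 2.4 kcal/mol. Then the other medium: going from the gas phase to the SMD (solvation model based on density) continuum model of toluene at B3LYP-D3(BJ)/def2-SVP, in electronic energy, lowers the barrier, counted from the reactant at its lowest located minimum, by 1.5 kcal/mol. Across the functionals and basis sets, the barrier in electronic energy above the minimum at the reactant end of the path in the gas phase, always with the saddle point and the minima on both sides as optimised at B3LYP-D3(BJ)/def2-SVP, comes to 20.8 kcal/mol at B3LYP-D3(BJ)/def2-SVP, 18.7 kcal/mol at B3LYP/6-31G(d), 21.4 kcal/mol at M06-2X/6-31G(d), 23.8 kcal/mol at M06-2X/def2-TZVP and 20.3 kcal/mol at ωB97M-V/def2-TZVP. The blind forecast of 24.0 kcal/mol for the barrier in electronic energy above the minimum at the reactant end of the path at ωB97M-V/def2-TZVP//B3LYP-D3(BJ)/def2-SVP in the gas phase came out 3.7 kcal/mol too high.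

Over the whole step the calculation has a reaction energy in electronic energy between the minima at the two ends of the path at ωB97M-V/def2-TZVP//B3LYP-D3(BJ)/def2-SVP in the gas phase that comes to -3.7 kcal/mol.

Now the geometry of the closing bond. The optimised structures have N6-N3 at 1.35 Å at the product end of the path and N6-N3 at 1.97 Å at the transition state. The forecast of 2.05 Å for N6-N3 came out 0.08 Å too long, which counts as a hit.

On to the electrons. By bond order is meant the Wiberg bond order in the IAO basis, by charge the IAO charge, at B3LYP-D3(BJ)/def2-SVP. The calculation has N6 with a charge of -0.31 e at the reactant end of the path and N6 with a charge of -0.18 e at the transition state. Beside that stand N3 with a charge of -0.13 e at the reactant end of the path and N3 with a charge of -0.07 e at the transition state. The saddle point carries a bond order of 0.45 for N6-N3, a bond order of 1.19 for C1-N5 and a bond order of 2.09 for N8-N3. N6-N3 has made 37% of its change in bond order. As for where the saddle point sits on the path, the blind forecast that the transition state would be central does not hold: the saddle point is early.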